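Student: Given only the drawing of this step, how close can someone get to its barrier and to the shape of its transition state?

Tutor: Begin with what the forecaster could see, and what not. It had the drawn structures and the bonds that change, and it had no computed number of any kind. The step as drawn is `C=C/[CH:6]=[N+:5](\C)[CH2-:8].C/[CH:9]=[CH:1]\C(F)(F)F>>C=C[C@H:6]1[N:5](C)[CH2:8][C@@H:1](C(F)(F)F)[C@H:9]1C`. As drawn, from left to right, this step is a 1,3-dipolar cycloaddition of an azomethine ylide to an alkene. Partner A is `C=C/[CH:6]=[N+:5](/[CH2-:8])C`, which bears N5, C6 and C8, and partner B is `C/[CH:9]=[CH:1]\C(F)(F)F`, which bears C1 and C9.

Read the drawing slowly. In partner A, N5 stands between C6 and C8 and carries a methyl group. C6 bears a vinyl group, and C8 is a methylene end. N5 has the formal positive charge and C8 the formal negative one. In partner B, the double bond joins C1, which bears the trifluoromethyl group, to C9, which bears a methyl group. Two bonds form, C6-C9 and C8-C1. The product is a ring of five atoms: N5, C6, C9, C1 and C8. In that ring, C6-N5 drops to a single bond, and so does C9-C1. The vinyl group stays on C6, outside the ring.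

Now follow the forecaster. It reasoned that the vinyl group would spread the charge at C6, while C8 would stay a bare end with the largest share of the negative charge. It expected C8 to be the best donor atom. It thought that the trifluoromethyl group would make C1 the natural partner for C8, which is probably mistaken, as that group usually makes the far carbon, here C9, the electrophilic end. On the forecaster's premise, C8-C1 should be the more developed of the two forming bonds at the transition state, and C6-C9 should trail it. The forecaster judged partner A a reactive dipole and partner B only a middling partner for it, and it expected a large entropy cost for bringing two molecules together. The forecaster concluded that these two influences would yield a moderate free-energy barrier. It pictured both forming bonds still long and the ring still open at the saddle point, and it concluded that the transition state would be central.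

Now the calculation, starting at the saddle point itself. The structure located there has a single imaginary frequency of 259i cm-1. Look at one forming bond at a time. The optimised geometry has C6-C9 at 2.49 Å at the transition state. The forecast of 2.40 Å for C6-C9 was 0.09 Å too short, which counts as a hit. The other forming bond appears with C8-C1 at 2.39 Å. The forecast of 2.20 Å for C8-C1 was 0.19 Å too short. In the closed ring, the computed geometry has C6-C9 at 1.58 Å at the product end of the path and C8-C1 at 1.56 Å.

Lengths alone leave open how far each bond has come, so we turn to bond orders, and bond orders are Wiberg bond orders in the IAO basis and charges are IAO charges, at B3LYP-D3(BJ)/def2-SVP. The saddle point has a bond order of 0.24 for C6-C9 at the transition state and a bond order of 0.26 for C8-C1. Among the bonds already present in the reactants, the same structure has a bond order of 1.26 for C6-N5, a bond order of 1.58 for C9-C1 and a bond order of 1.34 for N5-C8. Put on a common scale, C6-C9 has made 22% of its change in bond order, and C8-C1 has made 23% of its change in bond order. C8-C1 and C6-C9 are about equally far along at the transition state. The structure carries a synchronicity of 0.96 at the transition state. Of the stretching of the two forming bonds in the imaginary mode, C8-C1 makes up 58%. Along the path the bonds change in one stage.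

Where on the path does this saddle point sit? On average the two forming bonds stand at 22% of their change in bond order at the transition state. The blind forecast that the transition state would be central does not hold: this is an early transition state.

Next, the orbitals of the separate partners. Across the two possible pairings, the gap from the HOMO of partner A to the LUMO of partner B at B3LYP-D3(BJ)/def2-SVP, 3.5 eV, is smaller than the gap from the HOMO of partner B to the LUMO of partner A at B3LYP-D3(BJ)/def2-SVP, 6.9 eV.

Energies come last, and unless something else is named, an energy here is a free energy (harmonic, 1 M) at ωB97M-V/def2-TZVP on geometries from B3LYP-D3(BJ)/def2-SVP in the gas phase and a barrier is counted from the separated molecules. Each partner pays to reach its shape at the saddle point, and the electronic distortion energy of partner A at B3LYP-D3(BJ)/def2-SVP in the gas phase, 6.0 kcal/mol, and that of partner B, 5.8 kcal/mol, are about the same. Opposite that cost stands an electronic interaction energy of -19.8 kcal/mol between the two distorted partners at the transition state at B3LYP-D3(BJ)/def2-SVP in the gas phase. Over the whole step, the calculation has a reaction energy that comes to -52.6 kcal/mol between the separate, relaxed molecules of the two sides, in free energy (harmonic, 1 M) at ωB97M-V/def2-TZVP//B3LYP-D3(BJ)/def2-SVP in the gas phase.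

How high, then, is the climb to the saddle point? In the calculation, level after level on the same structures (the saddle point and the minima on both sides, from B3LYP-D3(BJ)/def2-SVP), the barrier in free energy (harmonic, 1 M) above the separated molecules in the gas phase reads 6.2 kcal/mol at B3LYP-D3(BJ)/def2-SVP, 15.7 kcal/mol at B3LYP/6-31G(d), 11.0 kcal/mol at B3LYP-D3(BJ)/def2-TZVP, 7.1 kcal/mol at ωB97X-D/def2-SVP and 9.7 kcal/mol at ωB97M-V/def2-TZVP. The blind forecast of 20.0 kcal/mol for the barrier in free energy (harmonic, 1 M) above the separated molecules at ωB97M-V/def2-TZVP//B3LYP-D3(BJ)/def2-SVP in the gas phase was 10.3 kcal/mol too high.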